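Which way round does this nitrile ylide add to the trifluoroacetyl cyclopentene, and how high is the barrier each way?

Let us start with the drawing and read it slowly. In `C[C:6]#[N+:1][CH2-:2]` the carbon C6 carries a methyl group and is joined by a triple bond to N1, which bears the formal plus charge. C2 is a bare methylene carbon bonded to N1, and it bears the formal minus charge. In `O=C(C(F)(F)F)[C:8]1=[CH:7]CCC1` the ring holds five carbons and its double bond is C7-C8. C8 carries the trifluoroacetyl group, C7 carries one hydrogen, and the remaining three ring carbons are plain methylene groups.

Both ends of the small molecule have to find a partner on the alkene, and there are two ways to arrange that. One orientation is `C[C:6]#[N+:1][CH2-:2].O=C(C(F)(F)F)[C:8]1=[CH:7]CCC1>>C[C:6]1=[N:1][CH2:2][C@:8]2(C(=O)C(F)(F)F)CCC[C@H:7]12`: C6-C7 forms and C2-C8 forms, which joins the trifluoroacetyl-bearing carbon to the unsubstituted carbon C2. The other orientation is `C[C:6]#[N+:1][CH2-:2].O=C(C(F)(F)F)[C:8]1=[CH:7]CCC1>>C[C:6]1=[N:1][CH2:2][C@H:7]2CCC[C@@:8]12C(=O)C(F)(F)F`: C6-C8 forms and C2-C7 forms, which joins the trifluoroacetyl-bearing carbon to the substituted carbon C6. Each product holds a new five-membered ring with a carbon-nitrogen double bond in it, fused to the old ring. In each, C7-C8 drops to a single bond.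

What could one foresee from the structures alone? The forecaster pictured this ylide as bent, with carbene-like character at C6. It reasoned that C6 would be the more nucleophilic end. The forecaster expected the acceptor orbital of the alkene to sit mainly on C7, the carbon remote from the carbonyl. The forecaster reasoned that matching the strongest donor site with the strongest acceptor site would pair C6 with C7. It thought that C8 should do better with a new bond to the small methylene C2 than with one to the methyl-bearing C6. The forecaster expected that the path with the trifluoroacetyl-bearing carbon at unsubstituted carbon would have the lower barrier.

Now the barriers. Unless something else is named, barriers are counted from the separated molecules and given in electronic energy, in the gas phase, at ωB97M-V/def2-TZVP//B3LYP-D3(BJ)/def2-SVP. The blind forecast that the trifluoroacetyl-bearing carbon at unsubstituted carbon path would have the lower barrier does not hold: the barrier in electronic energy above the separated molecules at ωB97M-V/def2-TZVP//B3LYP-D3(BJ)/def2-SVP in the gas phase on the trifluoroacetyl-bearing carbon at substituted carbon path, -3.4 kcal/mol, and that on the trifluoroacetyl-bearing carbon at unsubstituted carbon path, -2.7 kcal/mol, are about the same.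

Put as a single gap, the barrier in electronic energy above the separated molecules at ωB97M-V/def2-TZVP//B3LYP-D3(BJ)/def2-SVP in the gas phase of the trifluoroacetyl-bearing carbon at unsubstituted carbon path and that of the trifluoroacetyl-bearing carbon at substituted carbon path lie 0.7 kcal/mol apart, which counts as about the same. The trifluoroacetyl-bearing carbon at substituted carbon path and the trifluoroacetyl-bearing carbon at unsubstituted carbon path lie too close to name a winner.

Let us look inside the two transition states, one question at a time. Bond orders are Wiberg bond orders in the IAO basis and charges are IAO charges, at B3LYP-D3(BJ)/def2-SVP. The transition state is early in both paths. The two paths are about the same in the mean share of their change in bond order that the two forming bonds have made and the charge on C2, all at the transition state.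

Two things do differ between the paths. On synchronicity, the synchronicity at the transition state of the trifluoroacetyl-bearing carbon at substituted carbon path, 0.48, is smaller than that at the transition state of the trifluoroacetyl-bearing carbon at unsubstituted carbon path, 0.59. Then comes the methyl-bearing carbon, where the charge on C6 at the transition state of the trifluoroacetyl-bearing carbon at substituted carbon path, 0.12 e, is more positive than that at the transition state of the trifluoroacetyl-bearing carbon at unsubstituted carbon path, 0.06 e.

The two alkene carbons deserve a look as well. The substituted-carbon path has -0.06 e on C8 at the transition state of the trifluoroacetyl-bearing carbon at substituted carbon path and -0.12 e on C7. The unsubstituted-carbon path has -0.10 e on C7 at the transition state of the trifluoroacetyl-bearing carbon at unsubstituted carbon path and -0.10 e on C8.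

The products come next. The reaction energy in electronic energy between the separate, relaxed molecules of the two sides at ωB97M-V/def2-TZVP//B3LYP-D3(BJ)/def2-SVP in the gas phase on the trifluoroacetyl-bearing carbon at substituted carbon path, -74.9 kcal/mol, and that on the trifluoroacetyl-bearing carbon at unsubstituted carbon path, -75.7 kcal/mol, are about the same.

One last check is the method used for the geometries. There the calculation comes to a barrier on the trifluoroacetyl-bearing carbon at substituted carbon path of -8.3 kcal/mol in electronic energy above the separated molecules at B3LYP-D3(BJ)/def2-SVP in the gas phase. Beside it stands a barrier on the trifluoroacetyl-bearing carbon at unsubstituted carbon path of -7.3 kcal/mol in electronic energy above the separated molecules at B3LYP-D3(BJ)/def2-SVP in the gas phase.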